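Take the bonds in `COc1ccc([C:5]2=[CH:4][C:6](=O)[C@H:3]2C)cc1>>COc1ccc(/[C:5]([CH:4]=[C:6]=O)=[CH:3]/C)cc1`: C6-C3 has to break, and no new bond has to form. What else changes as drawn? Look at the other links around the ring. C6-C4 rises to a double bond. C5-C3 rises to a double bond. C4-C5 drops to a single bond.

Now read the molecule itself. The reactant is a four-membered ring ketone. Trace the ring with me: C6 is joined to C4, C4 to C5, C5 to C3, and C3 back to C6. What sits where? C6 carries the carbonyl oxygen, C5 carries the aryl ring with its methoxy group, C4 carries one hydrogen, and C3 carries the methyl group and one hydrogen. And what do you have in the product? An open chain: it runs from the methyl group through C3, C5, C4 and C6 to the oxygen, with a ketene at its end and the aryl ring still on C5.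

So where is the fork? You will find none in the list of bonds, as both paths break C6-C3 and redraw the same links. The fork lies in the new double bond between C5 and C3, which can come out in two forms, and each path goes by the name of its form. The E-alkene path starts from `COc1ccc([C:5]2=[CH:4][C:6](=O)[C@H:3]2C)cc1` and ends at `C/C=C(\C=C=O)c1ccc(OC)cc1`. The Z-alkene path starts from `COc1ccc([C:5]2=[CH:4][C:6](=O)[C@@H:3]2C)cc1` and ends at `C/C=C(/C=C=O)c1ccc(OC)cc1`. The two starting structures are mirror images, and either enantiomer can take either path.

Keep three questions open. What does the breaking bond look like at each transition state? How high is each barrier? And do the two products stand apart in energy?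

Begin with the saddle points, and with one convention for what comes next: by bond order is meant the Wiberg bond order in the IAO basis, at B3LYP-D3(BJ)/def2-SVP. What happens to the breaking bond on the two paths? The two paths are about the same in the C6-C3 distance and the share of its change in bond order that C6-C3 has made, all at the transition state. And where on the path do the two saddle points stand? The transition state is central in both paths.

Now the energies. Energies are given in electronic energy at ωB97M-V/def2-TZVP//B3LYP-D3(BJ)/def2-SVP in the gas phase, unless something else is named, and a barrier is counted from the reactant at its lowest located minimum. How high is each barrier, then? Going from the Z-alkene path to the E-alkene path raises the barrier in electronic energy above the reactant at its lowest located minimum at ωB97M-V/def2-TZVP//B3LYP-D3(BJ)/def2-SVP in the gas phase by 3.3 kcal/mol, from 28.2 kcal/mol to 31.5 kcal/mol. Setting the two paths side by side, the Z-alkene path is favoured over the E-alkene path, of the paths computed.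

What about the products? They hold the same atoms joined in the same sequence, and you have seen that they part only in the form of the new double bond. How do the two reactions compare in energy? The reaction energy in electronic energy between the reactant and the product, each at its lowest located minimum at ωB97M-V/def2-TZVP//B3LYP-D3(BJ)/def2-SVP in the gas phase on the Z-alkene path, 3.2 kcal/mol, and that on the E-alkene path, 3.4 kcal/mol, are about the same.

One other pair of barriers belongs beside the gap you have just seen: the barrier in electronic energy above the reactant at its lowest located minimum at B3LYP-D3(BJ)/def2-SVP in the gas phase on the E-alkene path, 28.6 kcal/mol, is higher than that on the Z-alkene path, 25.4 kcal/mol.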